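`COC(=O)c1ccc(-[n:8]2[n:2][c:5](C)[o:6][c:3]2=O)cc1>>COC(=O)c1ccc([N-:8][N+:2]#[C:5]C)cc1.O=[C:3]=[O:6]`

`C[c:5]1[n:2][n:8](-c2c(F)c(F)c(F)c(F)c2F)[c:3](=O)[o:6]1>>C[C:5]#[N+:2][N-:8]c1c(F)c(F)c(F)c(F)c1F.O=[C:3]=[O:6]`

Each of the two reactions drawn here, read from left to right, is a loss of carbon dioxide from a 1,3,4-oxadiazol-2(3H)-one to a nitrile imine.

One change between the two structures: the group on N8. The 4-(methoxycarbonyl)phenyl member carries a benzene ring with a methyl ester on the carbon opposite the point of attachment. The pentafluorophenyl member carries a benzene ring with fluorine on all five remaining carbons. The rest of the drawing is the same in both.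

Now the shared core. Each reactant is built on a five-membered ring. Walking round it: N8, N2, C5, O6, C3, back to N8. C3 is the carbonyl carbon, with its oxygen outside the ring. C5 carries a methyl group and is double-bonded to N2. O6 sits between C5 and C3.

Bonds, for both reactions at once: C5-O6 breaks and N8-C3 breaks. No bond forms as drawn; the ring comes apart at those two places. C5-N2 ends up drawn as a triple bond. C3-O6 ends up drawn as a double bond, and C3 leaves with O6 and the carbonyl oxygen.

Where the change sits: the varied group is bonded directly to N8, and N8 is an atom that loses a bond, being one end of N8-C3.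

Products: carbon dioxide, plus an open chain with the methyl group on C5, then N2, then N8 bearing the varied group. N2 has the formal positive charge, N8 the formal negative one.

Every barrier below is an electronic energy in the gas phase; for either member a barrier is the height above the reactant at its lowest located minimum; two barriers that lie 1.0 kcal/mol or less apart count as too close to call; one set of geometries, from B3LYP-D3(BJ)/def2-SVP, serves both levels.

The 4-(methoxycarbonyl)phenyl member's barrier stands at 53.5 kcal/mol and the pentafluorophenyl member's at 50.9 kcal/mol at B3LYP-D3(BJ)/def2-SVP; the gap is 2.6 kcal/mol, and the lower barrier is the pentafluorophenyl member's.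

At B3LYP-D3(BJ)/def2-TZVP, the 4-(methoxycarbonyl)phenyl member has a barrier of 51.0 kcal/mol and the pentafluorophenyl member one of 48.3 kcal/mol: the two lie 2.7 kcal/mol apart, and the pentafluorophenyl member has the lower barrier.

With the change of level the 4-(methoxycarbonyl)phenyl member's barrier moves by -2.5 kcal/mol and the pentafluorophenyl member's by -2.6 kcal/mol; the gap between the two, counted as the pentafluorophenyl member's barrier less the 4-(methoxycarbonyl)phenyl member's, changes from -2.6 kcal/mol to -2.7 kcal/mol, by 0.1 kcal/mol.

With 86 pairs of 41 reactions of this class counted, 2.5 kcal/mol is the median size of a barrier's move and 0.1 kcal/mol that of a gap's; eight of ten gaps move by 0.4 kcal/mol or less; of the 29 pairs whose gap is called at B3LYP-D3(BJ)/def2-SVP, the order at B3LYP-D3(BJ)/def2-TZVP is the same in 26, the reverse in none and too close to call in 3; the count takes in this pair too.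

Turning to a further pair of the class, the gap at B3LYP-D3(BJ)/def2-TZVP is estimated as the gap at B3LYP-D3(BJ)/def2-SVP, plus or minus 0.4 kcal/mol in eight cases of ten; a barrier by itself moves by 2.5 kcal/mol in the median, at least twice as far as a gap (0.1 kcal/mol); these numbers leave aside how near either level comes to the truth.

Worked on this pair: a move of 0.1 kcal/mol, within the allowance of 0.4 kcal/mol; the order of the two holds, with the pentafluorophenyl member the lower at B3LYP-D3(BJ)/def2-SVP as at B3LYP-D3(BJ)/def2-TZVP.

How often such an estimate holds was counted on some computed cases of the class; for further cases it may hold less often.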